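You asked how this azide adds to this alkene, which way round the ring closes, and how high each barrier is.

Begin with the two molecules as drawn. The azide is `Fc1c(F)c(F)c([N:4]=[N+:1]=[N-:8])c(F)c1F`. N4 carries the pentafluorophenyl ring, N1 stands in the middle of the chain, and N8 is the terminal nitrogen with no group on it. The alkene is `CO[C:3](C)=[CH2:2]`. C3 carries a methoxy group and a methyl group, and C2 is a methylene end.

Each partner offers two ends, and the two can meet in two orientations. One orientation gives `Fc1c(F)c(F)c([N:4]=[N+:1]=[N-:8])c(F)c1F.CO[C:3](C)=[CH2:2]>>CO[C@:3]1(C)[N:8]=[N:1][N:4](c2c(F)c(F)c(F)c(F)c2F)[CH2:2]1`. This is the substituted carbon at terminal nitrogen path: N4-C2 forms, N8-C3 forms, and C2-C3 and N4-N1 drop to single bonds. The other orientation gives `Fc1c(F)c(F)c([N:4]=[N+:1]=[N-:8])c(F)c1F.CO[C:3](C)=[CH2:2]>>CO[C@@:3]1(C)[N:4](c2c(F)c(F)c(F)c(F)c2F)[N:1]=[N:8][CH2:2]1`. This is the substituted carbon at substituted nitrogen path: N4-C3 forms, N8-C2 forms, and C3-C2 and N4-N1 drop to single bonds. Either way the new ring holds five atoms, and the two paths differ in where the methoxy-bearing carbon ends up.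

What could be said from the structures alone? The forecaster reasoned that the fluorinated ring would pull electron density out of the nitrogen chain. It reasoned that the methoxy group would push electron density through the double bond onto C2. The forecaster expected that the filled orbital of the alkene would meet the empty orbital of the azide. The forecaster assumed that the largest coefficients of those orbitals would sit on C2 and N8. Pairing C2 with N8 would bring C3 onto N4. The forecaster thought that the methoxy oxygen would stabilise positive character at C3 in that orientation. The forecaster thought that negative character at N4 would spread into the fluorinated ring. The forecaster judged that the substituted carbon at substituted nitrogen path would lie lower, and it guessed a size for the gap.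

What follows is electronic energy at ωB97M-V/def2-TZVP on geometries from B3LYP-D3(BJ)/def2-SVP in the gas phase, with each barrier counted from the separated molecules, wherever nothing else is named. On the direction of the ring closure, the blind forecast that the substituted carbon at substituted nitrogen path would have the lower barrier holds: the barrier in electronic energy above the separated molecules at ωB97M-V/def2-TZVP//B3LYP-D3(BJ)/def2-SVP in the gas phase on the substituted carbon at substituted nitrogen path, 16.7 kcal/mol, is lower than that on the substituted carbon at terminal nitrogen path, 23.6 kcal/mol. The blind forecast of 4.0 kcal/mol for the gap by which the substituted carbon at substituted nitrogen path would lie below the other, both barriers taken in electronic energy above the separated molecules at ωB97M-V/def2-TZVP//B3LYP-D3(BJ)/def2-SVP in the gas phase, came out 2.9 kcal/mol too small.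

Now let us step inside the two transition states, one at a time. Bond orders are Wiberg bond orders in the IAO basis, at B3LYP-D3(BJ)/def2-SVP. Both saddle points have the reacting atoms in a ring of five atoms.

Take the substituted carbon at terminal nitrogen path. Its saddle point has lengths of 2.11 Å for N4-C2 and 2.15 Å for N8-C3 at the transition state of the substituted carbon at terminal nitrogen path, along with a synchronicity of 1.00 at the transition state of the substituted carbon at terminal nitrogen path. On average the two forming bonds stand at 36% of their change in bond order at the transition state of the substituted carbon at terminal nitrogen path.

Now turn to the substituted carbon at substituted nitrogen path. Here the optimised structure has lengths of 2.35 Å for N4-C3 and 2.04 Å for N8-C2 at the transition state of the substituted carbon at substituted nitrogen path, along with a synchronicity of 0.66 at the transition state of the substituted carbon at substituted nitrogen path. On average the two forming bonds stand at 32% of their change in bond order at the transition state of the substituted carbon at substituted nitrogen path.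

With both saddle points in view, we can set the two paths side by side. The substituted carbon at substituted nitrogen path is favoured over the substituted carbon at terminal nitrogen path, of the paths computed, and the barrier in electronic energy above the separated molecules at ωB97M-V/def2-TZVP//B3LYP-D3(BJ)/def2-SVP in the gas phase of the substituted carbon at terminal nitrogen path lies 6.9 kcal/mol above that of the substituted carbon at substituted nitrogen path.

What tells the two transition states apart? Start with the progress of the forming bonds: the mean share of their change in bond order that the two forming bonds have made at the transition state of the substituted carbon at substituted nitrogen path, 32%, and that at the transition state of the substituted carbon at terminal nitrogen path, 36%, are about the same. The transition state is early in both paths. Next comes the balance between the two forming bonds, where the synchronicity at the transition state of the substituted carbon at substituted nitrogen path, 0.66, is smaller than that at the transition state of the substituted carbon at terminal nitrogen path, 1.00. Look closely at the path with the methoxy-bearing carbon on N4. At the transition state of the substituted carbon at substituted nitrogen path, N4-C3 is less advanced than N8-C2, and N8-C2 at the transition state of the substituted carbon at substituted nitrogen path, 2.04 Å, is shorter than N4-C3, 2.35 Å. On the other path, N8-C3 at the transition state of the substituted carbon at terminal nitrogen path, 2.15 Å, is longer than N4-C2, 2.11 Å.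

Now the products. The reaction energy in electronic energy between the separate, relaxed molecules of the two sides at ωB97M-V/def2-TZVP//B3LYP-D3(BJ)/def2-SVP in the gas phase on the substituted carbon at terminal nitrogen path, -28.3 kcal/mol, is higher than that on the substituted carbon at substituted nitrogen path, -29.8 kcal/mol.

One more pair of numbers remains for you to compare with the barriers above: the barrier in electronic energy above the separated molecules at B3LYP-D3(BJ)/def2-SVP in the gas phase on the substituted carbon at terminal nitrogen path, 17.0 kcal/mol, is higher than that on the substituted carbon at substituted nitrogen path, 9.2 kcal/mol.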